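The question is which bonds the step `C[C:3]#[N+:6][O-:5].CO[C@@H](C)[CH:4]=[O:8]>>CO[C@@H](C)[C@H:4]1[O:5][N:6]=[C:3](C)[O:8]1` makes and changes, and what it turns its two molecules into. On the nitrile oxide `C[C:3]#[N+:6][O-:5]`, a methyl group sits on C3, and N6 and O5 carry the formal plus and minus charges. In the aldehyde `CO[C@@H](C)[CH:4]=[O:8]`, C4 bears one hydrogen and is double-bonded to O8; the carbon next to C4 is a stereocentre that bears a methoxy group, a methyl group and a hydrogen. The step drawn here, read from left to right, is a 1,3-dipolar cycloaddition of a nitrile oxide to a carbonyl group. The left side holds two separate molecules, the right side one, the ring compound `CO[C@@H](C)[C@H:4]1[O:5][N:6]=[C:3](C)[O:8]1`. Two new bonds stand on the product side: C3-O8 forms, joining the nitrile carbon to the carbonyl oxygen, and O5-C4 forms, joining the oxide oxygen to the carbonyl carbon. No bond is gone outright. C3-N6 drops to a double bond, and O8-C4 drops to a single bond. The ring of the product has five atoms, in the sequence C4, O5, N6, C3, O8. The formal charges on N6 and O5 are gone. C4 now bears two oxygens, its hydrogen and the side chain, and is drawn as a new stereocentre. The two levels differ in how the energy is computed, not in the structures: the geometries are those of B3LYP-D3(BJ)/def2-SVP; all energies are electronic energies in the gas phase; a reaction energy is the difference between the separate, relaxed molecules of the two sides. This step's reaction energy is -40.6 kcal/mol at M06-2X/def2-TZVP and -42.8 kcal/mol at ωB97M-V/def2-TZVP, a shift of -2.2 kcal/mol. Within the class, over 73 counted steps, the same change of level shifts the reaction energy by -2.1 kcal/mol in the median, by -2.7 kcal/mol to -1.2 kcal/mol in eight of ten; this step is among those counted and lies inside that span. For a further step in this class, take 2.1 kcal/mol off its reaction energy at M06-2X/def2-TZVP to estimate the one at ωB97M-V/def2-TZVP, give or take 0.9 kcal/mol, that span's farthest reach from its median; what the margin covers is the shift's spread among the counted steps, not the error of either level. For this step the rule yields -40.6 kcal/mol less 2.1 kcal/mol, that is -42.7 kcal/mol, against -42.8 kcal/mol at ωB97M-V/def2-TZVP; the two values lie 0.1 kcal/mol apart, inside the margin.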